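`CC(C)/[CH:6]=[S+:5]/[O-:8].Fc1c(F)c(F)c([CH:4]=[CH2:3])c(F)c1F`

Notes for later. On one partner an isopropyl group sits on C6, the carbon end of the sulfine, and C6 also carries one hydrogen. On the other, a pentafluorophenyl ring sits on C4 of the alkene, and C3 next to it is an unsubstituted methylene end. Here is the whole step: `CC(C)/[CH:6]=[S+:5]/[O-:8].Fc1c(F)c(F)c([CH:4]=[CH2:3])c(F)c1F>>CC(C)[C@H:6]1[S:5][O:8][C@@H:4](c2c(F)c(F)c(F)c(F)c2F)[CH2:3]1`. The step drawn here, read from left to right, is a 1,3-dipolar cycloaddition of a sulfine (a thiocarbonyl oxide) to an alkene.

In the sulfine, three atoms run in a row: C6, S5, O8. C6 is double-bonded to S5, S5 carries the formal positive charge, and O8 carries the formal negative one. C6 and O8 are the two ends of this row, and S5 in the middle gains no new neighbour. The alkene brings two atoms, C3 and C4, joined by a double bond. Every ring carbon of the aryl group, apart from the one attached to C4, carries fluorine, so that ring has no hydrogen. The new bonds pair the ends this way: C6-C3 forms, joining the isopropyl-bearing carbon to the methylene end, and O8-C4 forms, joining the oxygen to the carbon that bears the aryl ring. C6-S5 drops to a single bond, and C3-C4 drops to a single bond. At the saddle point the reacting atoms C3, C4, O8, S5 and C6 form a ring of five atoms, and the arrangement is endo.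

The product is new in one thing above all: a five-membered ring with sulfur and oxygen bonded to each other and no formal charges. C6 and C4 are now stereocentres, each drawn with a defined configuration.

The geometries come from B3LYP-D3(BJ)/def2-SVP; the barriers, electronic energies in the gas phase, count from the separated molecules. At B3LYP-D3(BJ)/def2-SVP this step's barrier is 3.8 kcal/mol, at ωB97M-V/def2-TZVP 16.4 kcal/mol: a move by +12.6 kcal/mol. Eight of ten of the 423 steps of its class computed alike show a move between +10.7 kcal/mol and +12.6 kcal/mol, with a median of +11.7 kcal/mol: this step lies at the upper edge of that span. A next step of this class computed alike: its barrier at B3LYP-D3(BJ)/def2-SVP plus the class's median, give or take 1.0 kcal/mol, is what to expect at ωB97M-V/def2-TZVP: it held in eight of ten or more of these steps. Tried on this step: 15.5 kcal/mol expected, 16.4 kcal/mol found at ωB97M-V/def2-TZVP: off by 0.9 kcal/mol, inside the allowance.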